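Start with what sits on the reacting atoms in `O=C1CC[N+:2](=[CH2:9])[N-:3]1.CC(C)([N+](=O)[O-])[CH:1]=[O:8]>>CC(C)([N+](=O)[O-])[C@H:1]1[CH2:9][N:2]2CCC(=O)[N:3]2[O:8]1`. C9 is a methylene end on N2, and N2 carries the formal positive charge. N3, next to it in a five-membered ring, carries the formal negative charge and is also bonded to the ring's carbonyl carbon. On the other partner, C1 is an aldehyde carbon, double-bonded to O8, and its neighbour is a carbon that bears two methyl groups and a nitro group. Two bonds form, C9-C1 and N3-O8. C9-N2 drops to a single bond, and C1-O8 drops to a single bond. A new five-membered ring closes through C1, C9, N2, N3 and O8, so in `CC(C)([C@H:1]1[CH2:9][N:2]2CCC(=O)[N:3]2[O:8]1)[N+](=O)[O-]` two five-membered rings share N2 and N3. C1 ends up with a hydrogen, C9, O8 and the carbon with the nitro group.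

The step drawn here, read from left to right, is a 1,3-dipolar cycloaddition of an azomethine imine to a carbonyl group. This way round is one of two ways in which these two partners could add; calculation alone does not settle which way such partners take in an experiment.

The saddle point in hand has the exo shape, and these notes stay with that one structure. How high is its barrier? What number comes out for each kind of energy? What happens to that number when the zero moves? And where does the step end?

What follows is electronic energy at ωB97M-V/def2-TZVP on geometries from B3LYP-D3(BJ)/def2-SVP in the gas phase, with each barrier counted from the separated molecules, wherever nothing else is named. The base case is a 12.7 kcal/mol barrier in electronic energy above the separated molecules at ωB97M-V/def2-TZVP//B3LYP-D3(BJ)/def2-SVP in the gas phase. Zero-point energy comes next, with a 14.9 kcal/mol barrier in electronic energy with zero-point energy above the separated molecules at ωB97M-V/def2-TZVP//B3LYP-D3(BJ)/def2-SVP in the gas phase.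

The enthalpy of activation is the heat that has to go in, at constant pressure, to take the starting point to the saddle point. For this step the calculation has a 13.9 kcal/mol barrier in enthalpy above the separated molecules at ωB97M-V/def2-TZVP//B3LYP-D3(BJ)/def2-SVP in the gas phase. Free energy is the next stop, at a 29.0 kcal/mol barrier in free energy (harmonic, 1 atm) above the separated molecules at ωB97M-V/def2-TZVP//B3LYP-D3(BJ)/def2-SVP in the gas phase. The treatment of the low modes is the next thing to vary, and it brings a 29.4 kcal/mol barrier in free energy (low modes after Grimme, 1 atm) above the separated molecules at ωB97M-V/def2-TZVP//B3LYP-D3(BJ)/def2-SVP in the gas phase.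

Then the standard state. The harmonic treatment comes to a 27.1 kcal/mol barrier in free energy (harmonic, 1 M) above the separated molecules at ωB97M-V/def2-TZVP//B3LYP-D3(BJ)/def2-SVP in the gas phase. The low-mode treatment comes to a 27.5 kcal/mol barrier in free energy (low modes after Grimme, 1 M) above the separated molecules at ωB97M-V/def2-TZVP//B3LYP-D3(BJ)/def2-SVP in the gas phase.

All of these count from the separated molecules. What does the count look like from the complex that the two partners form? That zero brings a 20.6 kcal/mol barrier in electronic energy above the complex of the two partners at ωB97M-V/def2-TZVP//B3LYP-D3(BJ)/def2-SVP in the gas phase. The same zero also carries a 23.4 kcal/mol barrier in free energy (low modes after Grimme, 1 atm) above the complex of the two partners at ωB97M-V/def2-TZVP//B3LYP-D3(BJ)/def2-SVP in the gas phase. As for the distance between the two zeros, counted from the complex of the two partners the barrier in electronic energy at B3LYP-D3(BJ)/def2-SVP in the gas phase is 11.1 kcal/mol higher than counted from the separated molecules. Keep basis-set superposition in mind: with a double-zeta basis, partners that sit close use each other's basis functions, so the complex and the saddle point both come out a few kcal/mol too low relative to the separated molecules.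

Now the far end of the path. The step closes with a reaction energy of 11.2 kcal/mol in electronic energy between the minima at the two ends of the path at ωB97M-V/def2-TZVP//B3LYP-D3(BJ)/def2-SVP in the gas phase. Its companion is a reaction energy of 19.5 kcal/mol in electronic energy between the minima at the two ends of the path at B3LYP-D3(BJ)/def2-SVP in the gas phase.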